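`O=[C:8]([N:5]=[N+:4]=[N-:6])[c:7]1ccccn1`

Study notes, one step. As drawn, C7 is a pyridine ring carbon with the ring nitrogen as its direct neighbour, and it carries the carbonyl carbon C8; C8 bears the carbonyl oxygen and, through N5, the azide chain. The step as drawn: `O=[C:8]([N:5]=[N+:4]=[N-:6])[c:7]1ccccn1>>[N:6]#[N:4].O=[C:8]=[N:5][c:7]1ccccn1`.

As drawn, from left to right, this step is a Curtius rearrangement.

On the left stands one molecule, the acyl azide `[N-:6]=[N+:4]=[N:5][C:8](=O)[c:7]1ccccn1`. On the right stand two: dinitrogen, `[N:6]#[N:4]`, and the pyridyl isocyanate `O=[C:8]=[N:5][c:7]1ccccn1`. In the azide chain, N5 is joined to C8 and to N4; N4 carries the formal plus charge and the end atom N6 the formal minus charge. N5-N4 breaks, and N4 and N6 leave as dinitrogen, both uncharged as drawn. N4-N6 is drawn double on the left and triple on the right. C7-C8 breaks as well, and C7-N5 is the new bond: the ring carbon C7 passes from C8 to N5. C8-N5 rises to a double bond. On the product side, C8 has two double bonds, one to oxygen and one to N5, and N5 is the atom attached to the ring.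

Each reaction energy is taken between the separate, relaxed molecules of the two sides; all energies are electronic energies in the gas phase; the geometries come from B3LYP-D3(BJ)/def2-SVP and stay the same at both levels. For this step the calculation gives a reaction energy of -50.2 kcal/mol at B3LYP-D3(BJ)/def2-SVP and of -59.9 kcal/mol at ωB97M-V/def2-TZVP, a shift of -9.7 kcal/mol. For this class (224 counted steps), the shift has its median at -9.1 kcal/mol; -9.6 kcal/mol to -8.6 kcal/mol holds eight of ten; this step is among those counted and lies under that span. Given a further step of the class, the reaction energy at ωB97M-V/def2-TZVP is estimated as the one at B3LYP-D3(BJ)/def2-SVP less 9.1 kcal/mol, usually to within 0.5 kcal/mol (how far that span reaches from its median); it is the shift's spread that the margin measures: how near either level comes to the true value is another matter. Applied to this step, the rule turns -50.2 kcal/mol into -59.3 kcal/mol (less 9.1 kcal/mol); the value computed at ωB97M-V/def2-TZVP is -59.9 kcal/mol; the difference, 0.6 kcal/mol, is outside the margin.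

How often such an estimate holds was counted on some computed cases of the class; for further cases it may hold less often.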